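Notes to self on the hydroxypyrazole ring opening, a pair differing in one group. Start from the drawings. The hydrogen member is `[n:2]1[c:6]([OH:8])[cH:9][cH:7][nH:5]1`, going to `[N:2]([OH:8])=[C:6]=[CH:9][CH:7]=[NH:5]`; the methyl member is `C[c:7]1[cH:9][c:6]([OH:8])[n:2][nH:5]1`, going to `C[C:7]([CH:9]=[C:6]=[N:2][OH:8])=[NH:5]`. The ring holds five atoms, with the hydroxyl oxygen O8 on C6, next to N2. O8-N2 forms, the bond from C6 to O8 breaks, and N2-N5 breaks, which opens the ring into a chain. The varied group sits on C7. C7 is bonded to N5 and C9, and it is not an end of any bond that forms or breaks as drawn; it is next to N5, which is one.

What would one expect from the structures alone? The forecaster reasoned that a methyl group would stabilize the ring of the reactant somewhat, which by itself would push the barrier up. It thought that the methyl would also stabilize the emerging double bond between C7 and N5 at the transition state, and that it should ease the cleavage at N5. The forecaster expected the second effect to outweigh the first by a small margin, since the group was thought to be one bond removed from the bonds made and broken.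

For the energies, the level is ωB97M-V/def2-TZVP//B3LYP-D3(BJ)/def2-SVP in the gas phase and the energies are given in electronic energy, unless something else is named; a barrier is counted from the minimum at the reactant end of the path. The calculation gives that the barrier in electronic energy above the minimum at the reactant end of the path at ωB97M-V/def2-TZVP//B3LYP-D3(BJ)/def2-SVP in the gas phase of the methyl member lies 1.1 kcal/mol below that of the hydrogen member. On the direction: the blind forecast that the methyl member would have the lower barrier holds: the barrier in electronic energy above the minimum at the reactant end of the path at ωB97M-V/def2-TZVP//B3LYP-D3(BJ)/def2-SVP in the gas phase for the hydrogen member, 111.8 kcal/mol, is higher than that for the methyl member, 110.7 kcal/mol. On the size: the blind forecast of 1.2 kcal/mol for the gap by which the methyl member would lie below the other, both barriers taken in electronic energy above the minimum at the reactant end of the path at ωB97M-V/def2-TZVP//B3LYP-D3(BJ)/def2-SVP in the gas phase, came out 0.1 kcal/mol too large, which counts as a hit.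

Now the transition states, where by bond order is meant the Wiberg bond order in the IAO basis, by charge the IAO charge, at B3LYP-D3(BJ)/def2-SVP. N2-N5 is the bond to ask about at the start, N5 being the neighbour of C7. The calculation gives that the share of its change in bond order that N2-N5 has made at the transition state of the hydrogen member, 98%, and that at the transition state of the methyl member, 98%, are about the same. Next the migrating oxygen: the share of its change in bond order that O8-N2 has made at the transition state of the hydrogen member, 77%, and that at the transition state of the methyl member, 77%, are about the same. For its old bond to carbon, the share of its change in bond order that O8-C6 has made at the transition state of the hydrogen member, 52%, and the share of its change in bond order that C6-O8 has made at the transition state of the methyl member, 52%, are about the same. Within the hydrogen member, N2-N5 is further along than O8-N2 at the transition state of the hydrogen member, and at the transition state of the hydrogen member, O8-C6 is less advanced than O8-N2. Within the methyl member, N2-N5 is further along than O8-N2 at the transition state of the methyl member, and N2-N5 is further along than C6-O8 at the transition state of the methyl member. Overall, the transition state is late in both members.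

Charges on the reacting atoms, starting beside the varied group: the charge on N5 at the transition state of the hydrogen member, -0.47 e, and that at the transition state of the methyl member, -0.48 e, are about the same. On the other nitrogen, the charge on N2 at the transition state of the hydrogen member, -0.17 e, and that at the transition state of the methyl member, -0.17 e, are about the same. For the oxygen, the charge on O8 at the transition state of the hydrogen member, -0.30 e, and that at the transition state of the methyl member, -0.31 e, are about the same, and for its carbon, the charge on C6 at the transition state of the hydrogen member, 0.37 e, and that at the transition state of the methyl member, 0.37 e, are about the same.

Where the step ends: the calculation gives that the reaction energy in electronic energy between the minima at the two ends of the path at ωB97M-V/def2-TZVP//B3LYP-D3(BJ)/def2-SVP in the gas phase for the hydrogen member, 69.7 kcal/mol, is higher than that for the methyl member, 68.3 kcal/mol.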